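The groups at the reacting atoms can be read straight off the drawing: `C/[C:8]([N:9]=[N+:1]=[N-:6])=[N:7]\c1ccc(-c2ccoc2)cc1>>C[c:8]1[n:9][n:1][n:6][n:7]1-c1ccc(-c2ccoc2)cc1`. As drawn, from left to right, this step is an azide-tetrazole ring closure.

Start at C8, the one carbon among the reacting atoms. It carries three partners: a methyl group, the azide chain through N9, and N7 by a double bond. The methyl group stands on C8 on both sides of the reaction arrow, untouched. N7 has one substituent besides C8, a benzene ring. That ring bears a furan ring at the position opposite N7, joined through a furan carbon that has no bond to the oxygen. So the reacting atoms carry two groups in all: the methyl group on C8 and the aryl group on N7. N9, N1 and N6 carry none.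

The azide chain runs N9, N1, N6: N9 is bonded to C8 and N1, N1 bears the formal plus charge, and N6 at the open end bears the formal minus charge and has N1 as its sole neighbour. Now walk along the reactant from N7 through C8, N9 and N1 to N6: five atoms in a row, with N7 and N6 at the two ends. The new bond N7-N6 joins those ends. The product has a five-membered ring of one carbon and four nitrogen atoms, and the formal charges of the azide are gone. As drawn, no bond breaks in this step.

Written with alternating bonds, the ring shows what happens to the old skeleton: C8-N9 rises to a double bond, and N7-C8 and N9-N1 each drop to a single bond. N1 and N6 stay bonded to each other, and N9 keeps both its neighbours. In the product N7 has three neighbours: C8, N6 and the benzene ring. C8 also has three: N7, N9 and the methyl group. Away from these atoms nothing changes: the benzene ring and the furan ring appear the same on both sides. One molecule goes in and one comes out, with the same atoms, so the product is an isomer of the reactant.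

At B3LYP-D3(BJ)/def2-SVP in the gas phase: electronic energies, counted from the minimum at the reactant end of the path; a bond's progress is the share made of its change in Wiberg bond order between the path's two ends. The barrier comes to 14.0 kcal/mol, the reaction energy to -12.0 kcal/mol. The saddle point in numbers: N7-N6 2.17 Å (bond order 0.33). The 382 steps of its class, computed alike, have a median of 36% for how far the forming bond has come at the saddle point, and eight of ten lie between 23% and 39%; here it is 24%: this step lies at the lower edge of that span, within a point of its end. These steps split at their median reaction energy, +0.9 kcal/mol: the half with the lower reaction energies has its saddle points at a median of 25%, the other half at 38%: in this class the bonds have come less far at the saddle points of the steps with the lower reaction energies; this step is of the half with the lower reaction energies. Three classes, computed alike and ordered by their median reaction energies, each with that median and, behind it, the median of how far the bonds have come at its saddle points: an addition of a singlet carbene to an alkyne (a cyclopropene forms), 45 steps: -66.8 kcal/mol, 26%; a 1,3-dipolar cycloaddition of a nitrone to an alkene, 415 steps: -20.9 kcal/mol, 39%; this step's class, 382 steps: +0.9 kcal/mol, 36%. Eight of ten or more of the steps of this step's class keep within 13 points of its median; allow for as much on a next step of the class; less far the lower that next step's reaction energy. At the more reliable ωB97M-V/def2-TZVP the median reaction energy for this step's class would be about -5 kcal/mol in place of +0.9 kcal/mol, so over half of the steps counted for it are downhill, not uphill.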